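`COC(=O)CC[C@@:2]1([N:1](C)C)[N:4]=[N:5]1`

A synthetic chemist's habit: start with what hangs on the carbon that reacts. The starting molecule holds a three-membered ring. Its ring atoms are C2, N4 and N5. N4 and N5 are joined to each other by a double bond and carry nothing else. C2 has four bonds: two in the ring, one to N1 of a dimethylamino group, and one to a chain of two methylene groups. That chain ends in the ester group, with both methylene carbons between the ester and C2. The two methyl groups sit on N1, right next to C2. The reaction as drawn is `COC(=O)CC[C@@:2]1([N:1](C)C)[N:4]=[N:5]1>>COC(=O)CC[C:2][N:1](C)C.[N:4]#[N:5]`.

The step drawn here, read from left to right, is a loss of dinitrogen from a diazirine to a carbene.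

Now read the two sides against each other. The ring stands on the left and is gone on the right. C2-N4 breaks and C2-N5 breaks, and N4 and N5 leave as a free molecule of dinitrogen. On the right C2 keeps two bonds, one to N1 and one to the chain. The ester end and the methyl groups on N1 are drawn alike on both sides, so the drawn change sits at C2 and its ring. The drawing gives the two ends of the path, and what lies between them has to come from the calculation.

For what comes next, unless something else is named, an energy here is an electronic energy at B3LYP-D3(BJ)/def2-SVP in the gas phase, and a barrier is counted from the minimum at the reactant end of the path. Bond orders are Wiberg bond orders in the IAO basis.

The bonds to watch are the two ring bonds from C2, C2-N4 and C2-N5: 2% into the stretch of the path in which the bonds change, the electronic energy at B3LYP-D3(BJ)/def2-SVP in the gas phase stands at 6.7 kcal/mol above the minimum at the reactant end of the path; C2-N4 is 1.65 Å long (bond order 0.80), C2-N5 is 1.49 Å long (0.94).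

Where does the transition state lie? The transition state comes at 24% of the stretch of the path in which the bonds change. And how high does it stand? The calculation finds a barrier in electronic energy above the minimum at the reactant end of the path at B3LYP-D3(BJ)/def2-SVP in the gas phase that comes to 16.7 kcal/mol, and also a barrier in electronic energy above the minimum at the reactant end of the path at ωB97M-V/def2-TZVP//B3LYP-D3(BJ)/def2-SVP in the gas phase that comes to 19.4 kcal/mol. How far have the two breaking ring bonds moved at that point? The two breaking bonds have made 30% of their change in bond order at the transition state, on average: by that measure (under 40% early, over 60% late) it is early; where it lies on the way, in per cent of the stretch, is another measure. The path has a single stage.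

Back at C2, the distances to N4 and N5 are the ones to read again: 98% into the stretch of the path in which the bonds change, the electronic energy at B3LYP-D3(BJ)/def2-SVP in the gas phase stands at 12.9 kcal/mol below the minimum at the reactant end of the path; C2-N4 is 2.80 Å long (bond order 0.04), C2-N5 is 2.56 Å long (0.06). At 98% of that stretch the path is not yet at its end: the energy there lies 5.5 kcal/mol above the minimum at the product end of the path. The calculation puts the step at a -18.4 kcal/mol reaction energy in electronic energy between the minima at the two ends of the path at B3LYP-D3(BJ)/def2-SVP in the gas phase.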